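The step as drawn is `C1CC1/[CH:1]=[CH:9]/[CH:4]=[CH2:7].O=C[C:5](Cl)=[CH2:3]>>O=C[C@@:5]1(Cl)[CH2:7][CH:4]=[CH:9][C@@H:1](C2CC2)[CH2:3]1`. In the first molecule C1 carries a cyclopropyl ring, and it stands at one end of the four-carbon chain C1, C9, C4, C7; the other end, C7, is a methylene end. In the second molecule C5 bears a chlorine atom and a formyl group, and its double-bond partner C3 is a methylene end.

What happens to these atoms? The step drawn here, read from left to right, is a Diels-Alder reaction. C7-C5 forms and C1-C3 forms. C4-C9 rises to a double bond. C7-C4 drops to a single bond, C9-C1 drops to a single bond, and C5-C3 drops to a single bond. The new ring of the drawn product holds six carbons, with chlorine and formyl on C5 and cyclopropyl on C1.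

What shape does the saddle point take? In the calculation the reacting atoms form a ring of six atoms there, and the structure is endo, with the formyl group s-cis to the reacting C5-C3 double bond. The saddle point and the minima on both sides were optimised at B3LYP-D3(BJ)/def2-SVP, in the gas phase. Every other level named below is a single point on those geometries.

How high is the barrier, and how far does the number differ from level to level? Unless something else is named, an energy here is an electronic energy at B3LYP-D3(BJ)/def2-SVP in the gas phase and a barrier is counted from the separated molecules.

What does a change of basis set alone do to the barrier? With B3LYP-D3(BJ)/def2-SVP as the reference, B3LYP-D3(BJ)/def2-TZVP//B3LYP-D3(BJ)/def2-SVP gives a barrier, counted from the separated molecules, that is 3.6 kcal/mol higher, in electronic energy in the gas phase.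

And a change of functional alone, on the basis set of the optimisation? With B3LYP-D3(BJ)/def2-SVP as the reference, PBE0-D3(BJ)/def2-SVP//B3LYP-D3(BJ)/def2-SVP gives a barrier, counted from the separated molecules, that is 2.2 kcal/mol lower, in electronic energy in the gas phase.

What of the two levels that differ from the optimisation in functional and basis set at once? With B3LYP-D3(BJ)/def2-SVP as the reference, M06-2X/6-31G(d)//B3LYP-D3(BJ)/def2-SVP gives a barrier, counted from the separated molecules, that is 2.7 kcal/mol higher, in electronic energy in the gas phase. The remaining single point comes next. With B3LYP-D3(BJ)/def2-SVP as the reference, ωB97X-D/def2-TZVP//B3LYP-D3(BJ)/def2-SVP gives a barrier, counted from the separated molecules, that is 7.4 kcal/mol higher, in electronic energy in the gas phase.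

Where, then, do the barriers themselves stand? The optimised structures start the series with a barrier that comes to 9.1 kcal/mol above the separated molecules, in electronic energy at B3LYP-D3(BJ)/def2-SVP in the gas phase. With the change of basis set alone comes a barrier that comes to 12.7 kcal/mol above the separated molecules, in electronic energy at B3LYP-D3(BJ)/def2-TZVP//B3LYP-D3(BJ)/def2-SVP in the gas phase. The change of functional alone brings a barrier that comes to 6.9 kcal/mol above the separated molecules, in electronic energy at PBE0-D3(BJ)/def2-SVP//B3LYP-D3(BJ)/def2-SVP in the gas phase. Of the two levels that differ in both, one gives a barrier that comes to 11.8 kcal/mol above the separated molecules, in electronic energy at M06-2X/6-31G(d)//B3LYP-D3(BJ)/def2-SVP in the gas phase. The other gives a barrier that comes to 16.5 kcal/mol above the separated molecules, in electronic energy at ωB97X-D/def2-TZVP//B3LYP-D3(BJ)/def2-SVP in the gas phase.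

What separates the two ends of the step, the relaxed molecules on the left and the relaxed product on the right? The series opens with a reaction energy of -44.8 kcal/mol between the separate, relaxed molecules of the two sides, in electronic energy at B3LYP-D3(BJ)/def2-SVP in the gas phase. The change of basis set alone brings a reaction energy of -37.0 kcal/mol between the separate, relaxed molecules of the two sides, in electronic energy at B3LYP-D3(BJ)/def2-TZVP//B3LYP-D3(BJ)/def2-SVP in the gas phase. For the change of functional alone, the calculation has a reaction energy of -54.7 kcal/mol between the separate, relaxed molecules of the two sides, in electronic energy at PBE0-D3(BJ)/def2-SVP//B3LYP-D3(BJ)/def2-SVP in the gas phase. One of the two levels that differ in both gives a reaction energy of -50.4 kcal/mol between the separate, relaxed molecules of the two sides, in electronic energy at M06-2X/6-31G(d)//B3LYP-D3(BJ)/def2-SVP in the gas phase. The other gives a reaction energy of -44.8 kcal/mol between the separate, relaxed molecules of the two sides, in electronic energy at ωB97X-D/def2-TZVP//B3LYP-D3(BJ)/def2-SVP in the gas phase.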